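`C[N:4](CN)[O:2][CH3:5]`

C5-N4 has to be made and C5-O2 has to be broken in `C[N:4](CN)[O:2][CH3:5]>>C[N+:4](CN)([O-:2])[CH3:5]`.

Sorted by what happens to the bonds, this step stands with steps that start from one molecule, from two public data sets, recomputed at one level, in which likewise a carbon-nitrogen bond forms and a carbon-oxygen bond breaks. Of a structure only the changing bonds, and which of them have an atom in common, decide on membership; 10 non-hydrogen atoms is the largest member's size.

What is the reactant? It is `CON(C)CN`, a neutral open-chain molecule of six non-hydrogen atoms, with a hydroxylamine core whose oxygen and nitrogen both carry further carbon groups.

Where does C5 stand at the start? C5 is a methyl carbon with three hydrogens, and O2 is its single non-hydrogen neighbour. O2 has two neighbours, C5 and N4, and carries no formal charge.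

What sits at N4? It has three neighbours: O2, a methyl group and a methylene carbon. That methylene carbon bears a primary amino group, whose nitrogen has two hydrogens. N4 carries no formal charge.

How many molecules take part? One. C5 passes from O2 to N4 within the same molecule, between two atoms that are bonded to each other in the drawn reactant.

What is new in the product? In `C[N+:4]([CH3:5])([O-:2])CN`, the new bond C5-N4 gives N4 four neighbours, three of them carbons, and a positive formal charge. With C5-O2 lost, O2 has N4 as its single neighbour and bears a negative formal charge. The product is an amine oxide, neutral overall, with its two formal charges on adjacent atoms.

One level throughout, B3LYP-D3(BJ)/def2-SVP, geometries and harmonic frequencies included; 298.15 K, an ideal gas at 1 atm; in this class one molecule passes through the saddle point; each barrier is taken from the minimum at the reactant end of the path. Zero-point energy, thermal enthalpy and entropy all change on the way up; the first two changes, and minus the temperature times the third, make the electronic barrier a free energy of activation. This step's barrier goes from 72.6 kcal/mol in electronic energy to 71.0 kcal/mol in free energy: by -1.6 kcal/mol. 111 steps of the class are counted: their median correction is -1.6 kcal/mol, and four of five run from -2.4 kcal/mol to -0.5 kcal/mol; this step's correction lies inside that range. The rule to carry over: electronic barrier less 1.6 kcal/mol gives the barrier in free energy, within 1.1 kcal/mol for at least four in five counted steps. On this step the rule predicts 71.0 kcal/mol, the calculation finds 71.0 kcal/mol, 0.0 kcal/mol away, inside the margin.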